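`C=CCC[CH2:2][C:7](O)(O)[OH:6]`

Start with the ring of four atoms at the transition state, C2, C7, O6 and H6, in which the bonds of this step change: `C=CCC[CH2:2][C:7](O)(O)[OH:6]>>O[C:7](O)=[O:6].C=CCC[CH3:2]`. The steps classed with this one are steps that start from one molecule, taken from two public data sets and computed anew; they share one pattern of bonds with it: a carbon-hydrogen bond forms, a carbon-carbon bond breaks, a hydrogen-oxygen bond breaks and a carbon-oxygen single bond becomes a double bond. Membership goes by the changing bonds and by which of them share an atom, not by what else the molecule bears; the largest member has 10 non-hydrogen atoms. What do you have in front of you on the left? One molecule, in which C7 carries three hydroxyl groups and one carbon, C2. You can read C2 as the methylene group at the head of a five-carbon chain; two further methylene groups link it to a terminal carbon-carbon double bond. Which oxygen stands in the ring? That is O6, and it bears only C7 and H6. The two other hydroxyl groups on C7 are what the reacting carbon carries beyond the ring, and C2 carries two hydrogens and the rest of the chain. Now watch H6. The O6-H6 bond breaks and the new C2-H6 bond forms. C7-C2 breaks, and the one molecule comes apart into two. C7-O6 rises to a double bond. What is new on the right? C2 now bears three hydrogens, as the methyl end of pentene, and C7, with its double bond to O6 and two hydroxyl groups, is the carbon of carbonic acid. Both barriers count from the minimum at the reactant end of the path, at B3LYP-D3(BJ)/def2-SVP in the gas phase, with geometries and harmonic frequencies of that level; in this class one molecule passes through the saddle point. The energy that vibrations keep at absolute zero, the zero-point energy, differs between starting point and saddle point: that difference is added to the electronic barrier. -5.2 kcal/mol: that is the correction of this step, whose barrier is 72.2 kcal/mol in electronic energy and 67.0 kcal/mol with zero-point energy. Among 191 steps of this class the correction runs from -5.7 kcal/mol to -3.9 kcal/mol in four cases of five, with -4.9 kcal/mol as its median; the step told here lies inside that range. An estimate for a further step of the class: its electronic barrier with 4.9 kcal/mol taken off, give or take 1.0 kcal/mol; at least four counted steps in five bear that out. The rule's answer for this step is 67.3 kcal/mol, the calculated barrier 67.0 kcal/mol; they part by 0.3 kcal/mol: inside the margin.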